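`O=c1o[cH:8][c:4](C(F)(F)F)[cH:9][cH:6]1.c1csc([C:7]#[CH:2])c1`

You have two new bonds to make, C6-C2 and C8-C7, and they join the two molecules of this reaction: `O=c1o[cH:8][c:4](C(F)(F)F)[cH:9][cH:6]1.c1csc([C:7]#[CH:2])c1>>O=C1O[C@@H:8]2[C:4](C(F)(F)F)=[CH:9][C@H:6]1[CH:2]=[C:7]2c1cccs1`. The step drawn here, read from left to right, is a Diels-Alder reaction of a 2-pyrone with an alkyne.

Start with the left-hand molecule, `O=c1[cH:6][cH:9][c:4](C(F)(F)F)[cH:8]o1`. What is it? A six-membered ring of five carbons and one oxygen, with a carbonyl group in the ring. Walk round it from the ring oxygen. The oxygen is bonded to C8, which carries a hydrogen. C8 is bonded to C4, which carries the trifluoromethyl group. C4 is bonded to C9, and C9 to C6, each of these two with one hydrogen. C6 is bonded to the carbonyl carbon, and that completes the walk. So the two ring atoms that react, C6 and C8, have different neighbours: C6 sits next to the carbonyl carbon, C8 next to the ring oxygen. And the trifluoromethyl group? It stands on C4, the ring neighbour of C8. The ring neighbour of C6 is C9, which bears only hydrogen.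

Now the right-hand molecule, `[CH:2]#[C:7]c1cccs1`. It is an alkyne with one end open: C2 carries a hydrogen, and C7 carries a thiophene ring, attached through the ring carbon next to sulfur.

Which end goes where? C2 bonds to C6, and C7 bonds to C8. In the product, `O=C1O[C@H:8]2[C:7](c3cccs3)=[CH:2][C@@H:6]1[CH:9]=[C:4]2C(F)(F)F`, C8 carries the ring oxygen, a hydrogen, C4 and C7, so the carbons bearing the trifluoromethyl group and the thiophene ring are both neighbours of C8. C6 carries a hydrogen, the carbonyl carbon, C9 and C2.

Does anything break? No bond in this step is drawn as breaking: the carbonyl carbon and the ring oxygen stay in place, now as a bridge between C6 and C8. What about the bonds between the reacting atoms? C2-C7 is a triple bond on the left and a double bond on the right. C4-C8 drops to a single bond, C6-C9 drops to a single bond, and C9-C4 rises to a double bond.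

A bond's progress is the share made of its change in Wiberg bond order from end to end of the path; the energies, electronic, in the gas phase, at B3LYP-D3(BJ)/def2-SVP, count from the complex of the two partners. 27.4 kcal/mol up to the saddle point, -29.7 kcal/mol from end to end of the path. The saddle point has C6-C2 at 2.17 Å (bond order 0.36) and C8-C7 at 2.29 Å (bond order 0.30). The 375 steps of its class, computed alike, have a median of 33% for how far the two forming bonds have come at the saddle point, and eight of ten lie between 31% and 34%; here it is 34% on the mean: this step lies at the upper edge of that span, within a point of its end. Of these steps the half with a reaction energy of -32.2 kcal/mol or under has its saddle points at a median of 32%, the other half at 34%: in this class the bonds have come less far at the saddle points of the more downhill steps; this step is of the less downhill half. Three classes computed alike, in the order of their median reaction energies, each with that median and with the median of how far the bonds have come at its saddle points: a 1,3-dipolar cycloaddition of an azomethine ylide to an alkyne, 131 steps: -67.7 kcal/mol, 20%; this step's class, 375 steps: -32.2 kcal/mol, 33%; a 1,3-dipolar cycloaddition of a nitrone to a carbonyl group, 35 steps: -6.6 kcal/mol, 47%. In this step's class the bonds have come within 2 points of the class's median in eight of ten or more of the steps: so much to allow for on a next step of the class; less far the more downhill that next step is.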